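Two bonds have to change in `C[C:5](=O)[O:8]/[CH:7]=[N:2]/C1OCCO1>>C[C:5](=O)[N:2](C1OCCO1)[CH:7]=[O:8]`: N2-C5 forms and O8-C5 breaks. The acetyl group sits on O8 on the left and on N2 on the right. C7-N2 drops to a single bond, and C7-O8 rises to a double bond. C7 keeps its hydrogen and ends up as a formyl carbon on N2, which then carries three carbons: C5, C7 and the ring carbon. The five-membered ring with its two oxygens comes through unchanged as drawn.

As drawn, from left to right, this step is a Mumm rearrangement.

A chemist planning this step wants a figure for how hard it is. How high is the saddle point between these two structures? Does that height depend on which kind of energy gets quoted? And where does the step end, measured from where it began?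

Unless something else is named, an energy here is an electronic energy at ωB97M-V/def2-TZVP on geometries from B3LYP-D3(BJ)/def2-SVP in the gas phase, and a barrier is counted from the reactant at its lowest located minimum. The step has to get over a 24.4 kcal/mol barrier in electronic energy above the reactant at its lowest located minimum at ωB97M-V/def2-TZVP//B3LYP-D3(BJ)/def2-SVP in the gas phase.

Now take the same saddle point and work through the other kinds of energy one at a time. The first correction leaves a 23.4 kcal/mol barrier in electronic energy with zero-point energy above the reactant at its lowest located minimum at ωB97M-V/def2-TZVP//B3LYP-D3(BJ)/def2-SVP in the gas phase. Enthalpy is the next stop, and here the calculation places a 23.2 kcal/mol barrier in enthalpy above the reactant at its lowest located minimum at ωB97M-V/def2-TZVP//B3LYP-D3(BJ)/def2-SVP in the gas phase. Going from electronic energy to enthalpy at B3LYP-D3(BJ)/def2-SVP in the gas phase lowers the barrier, counted from the reactant at its lowest located minimum, by 1.2 kcal/mol.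

Free energy comes next, and the step carries a 23.7 kcal/mol barrier in free energy (harmonic, 1 atm) above the reactant at its lowest located minimum at ωB97M-V/def2-TZVP//B3LYP-D3(BJ)/def2-SVP in the gas phase. Going from electronic energy to free energy (harmonic, 1 atm) at B3LYP-D3(BJ)/def2-SVP in the gas phase moves the barrier, counted from the reactant at its lowest located minimum, by 0.7 kcal/mol, which counts as about the same. The low modes come after that, with a 23.8 kcal/mol barrier in free energy (low modes after Grimme, 1 atm) above the reactant at its lowest located minimum at ωB97M-V/def2-TZVP//B3LYP-D3(BJ)/def2-SVP in the gas phase.

The standard state of a free energy says at what pressure or concentration each species is taken to stand, and a dissolved species is counted at a fixed concentration. On that reference the step shows a 23.7 kcal/mol barrier in free energy (harmonic, 1 M) above the reactant at its lowest located minimum at ωB97M-V/def2-TZVP//B3LYP-D3(BJ)/def2-SVP in the gas phase. The last combination is a 23.8 kcal/mol barrier in free energy (low modes after Grimme, 1 M) above the reactant at its lowest located minimum at ωB97M-V/def2-TZVP//B3LYP-D3(BJ)/def2-SVP in the gas phase.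

That leaves the other end of the path. The step has a -15.7 kcal/mol reaction energy in electronic energy between the minima at the two ends of the path at ωB97M-V/def2-TZVP//B3LYP-D3(BJ)/def2-SVP in the gas phase. The path shows a -19.1 kcal/mol reaction energy in electronic energy between the minima at the two ends of the path at B3LYP-D3(BJ)/def2-SVP in the gas phase.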